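`C[C:4]([CH3:5])=[C:3](C)[CH-:8][N+:10]#[C:2]C#N>>C[C:4](=[CH2:5])/[C:3](C)=[CH:8]\[N:10]=[CH:2]\C#N`

`C[C:4]([CH3:5])=[C:3](C)[CH-:8][N+:10]#[C:2]c1ccccc1>>C[C:4](=[CH2:5])/[C:3](C)=[CH:8]\[N:10]=[CH:2]\c1ccccc1`

Taken from left to right as drawn, each of the two reactions is a [1,6] shift of hydrogen from a methyl group, cis to the dipole on the far carbon of the vinyl group, to the nitrile carbon of a C-vinyl nitrile ylide, giving a 2-azatriene. Both reactions share one chain of six heavy atoms: C5, C4, C3, C8, N10 and C2. On the left-hand side of each stands the nitrile ylide. There, C5 is a methyl carbon that holds H5, C4 and C3 are joined by a double bond, C8 carries the formal negative charge, N10 carries the formal positive charge, and nitrogen is triply bonded to the nitrile carbon. On the right-hand side of each stands the azatriene, which has no formal charges. The right-hand side has the bond H5-C2, which the left-hand side lacks, and H5-C5 is gone. C5-C4 rises to a double bond, C3-C8 rises to a double bond, and C4-C3 drops to a single bond. The carbon-nitrogen triple bond of the left-hand side stands as a double bond on the right-hand side. The one group that is changed is the substituent on C2: a cyano group in the cyano member, a phenyl group in the phenyl member. On the left-hand side this group sits on the nitrile carbon C2. On the right-hand side it sits on the same atom, which also bears H5. On both sides, then, it stands directly on an atom whose bonds change.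

The four numbers rest on the structures optimised at B3LYP-D3(BJ)/def2-SVP; lower means further towards the negative; at 1.0 kcal/mol or less apart, two reaction energies are too close to call; right-hand side less left-hand side, taken between the reactant and the product, each at its lowest located minimum: that is either member's reaction energy; the reaction energies compared are electronic ones, for the gas phase.

For the reaction energy at M06-2X/def2-TZVP the calculation returns -23.3 kcal/mol for the cyano member and -27.7 kcal/mol for the phenyl member: a difference of 4.4 kcal/mol, and the phenyl member lies lower.

At ωB97M-V/def2-TZVP the reaction energy of the cyano member is -24.3 kcal/mol and that of the phenyl member -28.4 kcal/mol, so that the phenyl member lies 4.1 kcal/mol lower.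

Run the phenyl member's reaction forwards and the cyano member's backwards, on paper: the energy of that exchange is the phenyl member's reaction energy less the cyano member's.

On going from M06-2X/def2-TZVP to ωB97M-V/def2-TZVP the reaction energy of the cyano member shifts by -1.0 kcal/mol, the one of the phenyl member by -0.7 kcal/mol; the difference reads -4.4 kcal/mol at M06-2X/def2-TZVP and -4.1 kcal/mol at ωB97M-V/def2-TZVP and so changes by 0.3 kcal/mol.

For 123 counted pairs from 113 reactions of the class, this change of level shifts a reaction energy by 1.0 kcal/mol and the difference within a pair by 0.4 kcal/mol, median sizes; in eight pairs out of ten the difference changes by at most 0.6 kcal/mol; a lower member can be named at M06-2X/def2-TZVP in 85 pairs: at ωB97M-V/def2-TZVP the same member is lower in 70, the other in none, and the call is too close in 15; this pair was itself counted for the class.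

On a further pair from this class, no correction is applied: the difference at M06-2X/def2-TZVP is taken over at ωB97M-V/def2-TZVP, and eight times out of ten that misses by 0.6 kcal/mol or less; the lower member stays the lower in 70 of 85 pairs that can be ranked; for a single reaction energy the median shift is 1.0 kcal/mol: at least twice a difference's 0.4 kcal/mol; the 0.6 kcal/mol reflects how the differences scatter, not how accurate either level is.

Carried over unchanged, this pair's difference would be off by 0.3 kcal/mol, within the 0.6 kcal/mol allowed; the phenyl member stays the lower member, at M06-2X/def2-TZVP and at ωB97M-V/def2-TZVP.

How often such an estimate holds was counted on some computed cases of the class; for further cases it may hold less often.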